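Start with the step as drawn: `C[Se@@:9](=[O:3])[C:7](C)(CC1CCC1)[CH3:6]>>C[Se:9][OH:3].C[C:7](CC1CCC1)=[CH2:6]`. What was the forecaster's first thought on seeing these structures? The forecaster pictured an internal transfer in which O3 would reach back over selenium and pluck H6 from C6.

Now read the drawing for yourself. Se9 carries a methyl group, O3 and C7. C7 in turn carries a methyl group, the cyclobutylmethyl group and C6, and C6 is a methyl carbon holding H6. On the right you find two molecules, one with the former H6 on O3 and one with a double bond between C6 and C7. So one bond forms and two break: H6-O3 forms, while H6-C6 and C7-Se9 break. C6-C7 gains double-bond character, and the Se9-O3 double bond drops to a single bond.

The step drawn here, read from left to right, is a selenoxide syn elimination.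

What height of barrier did the forecaster have in mind? It reasoned that a tertiary carbon-selenium bond should be weak, so selenium should leave easily. The forecaster judged that taking the hydrogen from a primary methyl carbon would be slightly less favourable. It also reasoned that a terminal alkene would nudge the barrier up a little. The forecaster concluded that the tertiary substitution should keep the barrier low all the same.

And the transition state? The forecaster pictured the hydrogen near the midpoint of its transfer, with the bond from C7 to selenium partly broken. The forecaster guessed one length for H6-C6 and another for H6-O3. It concluded that such a structure should lie centrally along the path.

Turn now to the calculation. The setting, unless another is named: electronic energy, ωB97M-V/def2-TZVP//B3LYP-D3(BJ)/def2-SVP, the gas phase, with a barrier measured from the minimum at the reactant end of the path.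

How high is the climb? The calculation gives a barrier of 24.9 kcal/mol in electronic energy above the minimum at the reactant end of the path at ωB97M-V/def2-TZVP//B3LYP-D3(BJ)/def2-SVP in the gas phase. The blind forecast of 21.0 kcal/mol for the barrier in electronic energy above the minimum at the reactant end of the path at ωB97M-V/def2-TZVP//B3LYP-D3(BJ)/def2-SVP in the gas phase came out 3.9 kcal/mol too low.

And what does the step yield from end to end? Next comes a reaction energy of -4.3 kcal/mol in electronic energy between the minima at the two ends of the path at ωB97M-V/def2-TZVP//B3LYP-D3(BJ)/def2-SVP in the gas phase.

What carries the molecule over the top? The transition state has a single imaginary frequency of 874i cm-1. Which bonds stretch in that mode? H6-O3 makes up 56% of the stretching of the three forming and breaking bonds in the imaginary mode; H6-C6 makes up 43% of the stretching of the three forming and breaking bonds in the imaginary mode; C7-Se9 makes up 1% of the stretching of the three forming and breaking bonds in the imaginary mode.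

Now go bond by bond, and start with the bond that H6 leaves. The optimised structures have H6-C6 measuring 1.10 Å at the reactant end of the path and H6-C6 measuring 1.29 Å at the transition state. The forecast of 1.31 Å for H6-C6 came out 0.02 Å too long, which counts as a hit.

What about the bond that H6 is heading for? You find H6-O3 measuring 1.34 Å, and then H6-O3 measuring 0.98 Å at the product end of the path. The blind forecast of 1.35 Å for H6-O3 at the transition state came out 0.01 Å too long, which counts as a hit.

The bond to selenium is the remaining one of the three. Here you see C7-Se9 measuring 2.05 Å at the reactant end of the path and C7-Se9 measuring 2.58 Å at the transition state.

How far has each bond come? Charges are IAO charges and bond orders are Wiberg bond orders in the IAO basis, at B3LYP-D3(BJ)/def2-SVP. The transition state shows a bond order of 0.54 for H6-C6 at the transition state and a bond order of 0.36 for H6-O3. The bond order of H6-C6 at the transition state, 0.54, is larger than that of C7-Se9, 0.39. Between the two carbons you read a bond order of 1.30 for C6-C7 at the transition state.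

What happens to the charges at the two ends of the old selenium-oxygen unit? Selenium starts with a charge of 1.04 e on Se9 at the reactant end of the path and comes to a charge of 0.66 e on Se9 at the transition state. Oxygen starts with a charge of -0.88 e on O3 at the reactant end of the path and comes to a charge of -0.73 e on O3 at the transition state.

Now put the progress of the bonds side by side. H6-O3 has covered 43% of the way to its product bond order, and H6-C6 has covered 44% of the way to its product bond order. C7-Se9 has covered 50% of the way to its product bond order. H6-C6 and H6-O3 are about equally far along at the transition state, and along the path H6-C6 and H6-O3 change together. The path runs in one stage. The calculation also has a synchronicity of 0.95 at the transition state. On average the three forming and breaking bonds stand at 46% of their change in bond order at the transition state. The blind forecast that the transition state would be central holds: this is a central transition state.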